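`C[C:9](Cl)=[C:5]=O.[CH2:1]=[O:7]>>C[C@@:9]1(Cl)[C:5](=O)[O:7][CH2:1]1`

`C[Si](C)(C)[C:9](C)=[C:5]=O.[CH2:1]=[O:7]>>C[Si](C)(C)[C@@:9]1(C)[C:5](=O)[O:7][CH2:1]1`

As drawn, from left to right, either reaction is a [2+2] cycloaddition of a ketene with a carbonyl compound to a beta-lactone.

Both the chloro member and the trimethylsilyl member take formaldehyde as the carbonyl partner, with C1 as its methylene carbon and O7 as its oxygen. Both start from a ketene in which C5 is the central carbon, carrying its own oxygen and doubly bonded to C9, and C9 bears a methyl group. Two bonds form in each reaction: C9-C1 forms between the outer ketene carbon and the methylene carbon, and C5-O7 forms between the central ketene carbon and the formaldehyde oxygen. C9-C5 drops to a single bond, C1-O7 drops to a single bond, and no atom leaves either molecule. The one group that is changed stands on C9: a chlorine atom in the chloro member, and a trimethylsilyl group, attached through silicon, in the trimethylsilyl member. It sits directly on an atom that gains a bond, and C5 lies next to it. Each product is a four-membered ring of one oxygen and three carbons. In that ring, C5 is the lactone carbonyl carbon bonded to O7, C9 bears the methyl group and the changed group, and the methylene carbon C1 links C9 to O7.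

The numbers compared are electronic energies at B3LYP-D3(BJ)/def2-SVP; gaps of 1.0 kcal/mol or less are left uncalled; both members' barriers are counted from the separated molecules; no structure is optimised anew in the solvent model: the geometries are the gas-phase ones.

For the chloro member the barrier in the gas phase is 16.7 kcal/mol, for the trimethylsilyl member it is 24.8 kcal/mol: the two lie 8.1 kcal/mol apart, and the chloro member has the lower barrier.

In a conductor-like polarizable continuum model of toluene, the chloro member has a barrier of 17.3 kcal/mol and the trimethylsilyl member one of 23.8 kcal/mol; the gap is 6.5 kcal/mol, and the lower barrier is the chloro member's.

The barriers move by +0.6 kcal/mol for the chloro member and by -1.0 kcal/mol for the trimethylsilyl member between the gas phase and the conductor-like model of toluene: the gap (the trimethylsilyl member's barrier less the chloro member's) goes from +8.1 kcal/mol to +6.5 kcal/mol and so moves by 1.6 kcal/mol.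

With 458 pairs of 356 reactions of this class counted, barriers move by 0.5 kcal/mol in the median, gaps by 0.3 kcal/mol, each taken without its sign; in eight of ten pairs the gap moves by 0.7 kcal/mol at most; 335 of the pairs have a gap that is called in the gas phase: in the conductor-like model of toluene the order is kept in 318 of these, turned round in none and too close to call in 17; this pair is one of those counted.

Where a further pair of the class comes in, the gap in the gas phase stands for the gap in the conductor-like model of toluene, give or take 0.7 kcal/mol in eight cases of ten; against a gap's 0.3 kcal/mol, a barrier's own median move is 0.5 kcal/mol: more, but not twice as much; how true the continuum model is lies outside these numbers.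

Worked on this pair: a move of 1.6 kcal/mol, beyond the allowance of 0.7 kcal/mol; the order of the two holds, with the chloro member the lower in the gas phase as in the conductor-like model of toluene.

How often such an estimate holds was counted on some computed cases of the class; for further cases it may hold less often.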